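`C[C@:4]1(c2ccncc2)[CH2:7][O:3][C:9]1=O>>C[C:4](c1ccncc1)=[C:9]=O.[CH2:7]=[O:3]`

`CN(C)C(=O)[C@:4]1(C)[CH2:7][O:3][C:9]1=O>>CN(C)C(=O)[C:4](C)=[C:9]=O.[CH2:7]=[O:3]`

The pair shown is made of two reactions of a single class: from left to right as drawn, a [2+2] cycloreversion of a beta-lactone to a ketene and a carbonyl compound each time.

The one change between the two structures is the group on C4: a 4-pyridyl group in the 4-pyridyl member, a dimethylcarbamoyl group in the dimethylcarbamoyl member. The left-hand side of each reaction is a single molecule, a beta-lactone with a four-membered ring. The ring atoms, in sequence, are C4, C7, O3 and C9, and C9 bears the carbonyl oxygen. The right-hand side of each reaction is two separate molecules: a ketene, which holds C4 and C9, and a carbonyl compound, which holds C7 and O3. In both members two ring bonds are gone: C4-C7 breaks and O3-C9 breaks. In their place the right-hand side has double bonds: C4-C9 rises to a double bond, and C7-O3 rises to a double bond. The changed group stands directly on an atom whose bonds change, on both sides of the reaction. On the left-hand side it is bonded to the ring atom C4, through the ring carbon opposite the pyridine nitrogen in the 4-pyridyl member and through the amide carbonyl carbon in the dimethylcarbamoyl member. On the right-hand side it is bonded to C4 of the ketene, the carbon joined to C9 by the double bond.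

For both members the reaction energy is taken between the separate, relaxed molecules of the two sides, right-hand side less left-hand side; what is compared throughout is the reaction energy at B3LYP-D3(BJ)/def2-SVP in the gas phase; lower means further towards the negative; at 1.0 kcal/mol or less apart, two reaction energies are too close to call; the structures of reactants and products were optimised once, at B3LYP-D3(BJ)/def2-SVP, and their harmonic frequencies come from that level too; each free energy is that of ideal gases at 1 atm and 298.15 K; both reactions split one molecule into two; the entropy gained with the new free motion enters only the free energy, with a minus sign. The 4-pyridyl member's reaction energy in electronic energy amounts to 33.9 kcal/mol, the dimethylcarbamoyl member's to 35.5 kcal/mol; the two differ by 1.6 kcal/mol, with the 4-pyridyl member the lower. In free energy, 16.9 kcal/mol is computed as the reaction energy of the 4-pyridyl member, 17.3 kcal/mol as that of the dimethylcarbamoyl member: too close to call, the difference being 0.4 kcal/mol. Run the dimethylcarbamoyl member's reaction forwards and the 4-pyridyl member's backwards, on paper: the energy of that exchange is the dimethylcarbamoyl member's reaction energy less the 4-pyridyl member's. From electronic energy to free energy, -17.0 kcal/mol is the shift of the 4-pyridyl member's reaction energy and -18.2 kcal/mol that of the dimethylcarbamoyl member's; the difference reads +1.6 kcal/mol in electronic energy and +0.4 kcal/mol in free energy and so changes by 1.2 kcal/mol. For this class the count runs over 170 pairs, which draw on 138 reactions: one reaction energy shifts by 17.6 kcal/mol and a pair's difference by 0.6 kcal/mol (median sizes); in eight pairs out of ten the difference changes by 1.1 kcal/mol at most; ranking is possible in electronic energy for 136 pairs: in free energy the ranking comes out the same in 124, opposite in none, too close to call in 12; this pair is part of that count. In the case of one more pair from this class, carry the difference in electronic energy over unchanged; eight times out of ten the difference in free energy lies within 1.1 kcal/mol of that; of the 136 ranked pairs the ranking survives in 124; single reaction energies are shifted at least twice as much, 17.6 kcal/mol against 0.6 kcal/mol in the median; whether the harmonic treatment is right in itself, these counts do not say. The rule, applied to this pair, misses by 1.2 kcal/mol, outside the 1.1 kcal/mol allowed; the 4-pyridyl member lies lower in electronic energy, while in free energy no lower member can be named.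

How often such an estimate holds was counted on some computed cases of the class; for further cases it may hold less often.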